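Which bonds change, and what stands on the reacting atoms, in the step `Clc1cccc([C:1](/[CH:9]=[CH:3]\[CH:2]=[CH2:6])=[O:4])c1>>Clc1cccc([C:1]2=[CH:9][CH:3]=[CH:2][CH2:6][O:4]2)c1`? As drawn, from left to right, this step is a 6 pi electrocyclic ring closure.

C6 is a methylene end with two hydrogens, and C2 is its one carbon neighbour. O4 is a carbonyl oxygen, doubly bonded to C1, and C1 also bears a phenyl ring with a chlorine meta to C1. The reactant is an open-chain aryl ketone: from C1 runs a chain of four carbons, C9, C3, C2 and C6, with double bonds at C3-C9 and C6-C2. Each of C9, C3 and C2 carries one hydrogen, and C1 and C2 stand cis across the C3-C9 double bond.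

The product is a cyclic ether with a six-membered ring of five carbons and one oxygen. The aryl group stays on C1, which is now bonded to the ring oxygen by a single bond, and C6 is a ring methylene between O4 and C2. The one new bond is C6-O4. C1-O4 drops to a single bond, C9-C1 rises to a double bond, C3-C9 drops to a single bond, C2-C3 rises to a double bond, and C6-C2 drops to a single bond.

Both levels are run on one set of geometries, from B3LYP-D3(BJ)/def2-SVP; the energies are electronic, in the gas phase; a reaction energy is the difference between the reactant and the product, each at its lowest located minimum. At B3LYP-D3(BJ)/def2-SVP this step's reaction energy is -1.0 kcal/mol; at B3LYP-D3(BJ)/def2-TZVP it is 0.9 kcal/mol: a shift of +1.9 kcal/mol; so the reaction energy changes sign with the level. For this class (178 counted steps), shifts run from +2.0 kcal/mol to +3.5 kcal/mol in eight cases of ten, with a median of +2.9 kcal/mol; this step, one of those counted, lies under that span. On a further step of the class, the estimate of the reaction energy at B3LYP-D3(BJ)/def2-TZVP is the value at B3LYP-D3(BJ)/def2-SVP plus 2.9 kcal/mol, allowing 0.9 kcal/mol, as far as that span reaches from the median; such a margin covers the move from one level to the other and says nothing of the error left at the second. For this step the rule yields -1.0 kcal/mol plus 2.9 kcal/mol, that is 1.9 kcal/mol, where B3LYP-D3(BJ)/def2-TZVP gives 0.9 kcal/mol; the difference, 1.0 kcal/mol, is outside the margin. For steps of this kind the more reliable ωB97M-V/def2-TZVP puts the reaction energy about 5 kcal/mol lower than B3LYP-D3(BJ)/def2-TZVP does, which would make it about -4 kcal/mol for this step. In electronic energy the step is therefore downhill, not uphill.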